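How high is the barrier for the step drawn here? The drawing sets it out: `[Pd+:4]<-1(<-[P:6](C)(C)c2c([P:1]1(C)C)cccc2)[CH2:3][CH2:5]c1cccc2nc(ccc21)C#Cc1cccnc1>>[PdH+:4]<-1<-2(<-[CH2:3]=[CH:5]1c1c3ccc(nc3ccc1)C#Cc1cccnc1)<-[P:1](c1c([P:6]2(C)C)cccc1)(C)C`

What happens here is the loss of a beta hydrogen from a cationic palladium alkyl to the metal. On this alkyl, C3 is the carbon held on Pd4, while C5 carries a quinoline ring, from which an alkyne leads out to a pyridine ring. The source of coordinates and energies is OrbMol v2 (a neural network potential). At the start Pd4 bears bis(dimethylphosphino)benzene. By the drawing, Pd4-H5 forms, and C5-H5 breaks; C5 joins Pd4 as part of the bound alkene. At the start H5 and C5 are held by Pd4 in an agostic contact, which the drawing leaves out. The complex is a cation with one charge, treated without a counterion.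

The forecaster, who had the structures, the kind of step and a remark on the starting form but no number, judged the start to be well advanced along the path, with C5-H5 already stretched and the cationic metal strongly electrophilic. Little reorganisation remained in its view, only H5 moving onto the metal while C5 and C3 tightened toward a double bond and turned to hold the metal side-on, and it looked for a small barrier instead of the larger ones that come with breaking an unactivated bond. It took the diphosphine, with its small methyl groups and rigid benzene backbone, to add little crowding and to help the hydride by strong donation. Yet the hydride was going to sit opposite a phosphorus, an unfavourable placing, and palladium holds an alkene only moderately, so it put the product slightly uphill. It counted the aryl group on C5 as some help and some added bulk, and it treated the remote alkyne and pyridine as spectators. With the product almost as high as the saddle point, it called that point late, with Pd4-H5 almost a full hydride bond and C5-H5 well broken.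

OrbMol v2 imitates ωB97M-V/def2-TZVPD; a small network trained at that level on similar steps corrected the electronic energies. Zero-point energy is missing from the electronic energies, and a hydrogen moves in this step. Gas-phase electronic energy is meant, measured from the starting form. The computation returns a barrier of 3.7 kcal/mol. A single starting conformer lies behind the barrier. For the barrier the forecast came to 5.0 kcal/mol, 1.3 kcal/mol too high. Counted from the start, the final form is 1.2 kcal/mol higher, and for end minus start the guess stood at 3.0 kcal/mol, 1.8 kcal/mol too high.

The forecast of the saddle point can now be set against the atoms themselves. C5-H5 passes from 1.19 Å before the step to 1.70 Å in the transition structure, and the guess for C5-H5 in the transition structure, 1.55 Å, ended up 0.15 Å too short. Pd4-H5 goes from 1.59 Å in the transition state to 1.58 Å after the step, and for Pd4-H5 in the transition state the forecast stood at 1.60 Å, 0.01 Å too long. Around the metal, the carbon contacts read as follows: before the step Pd4-C5 is 2.34 Å, at the transition state 2.30 Å, and before the step Pd4-C3 is 2.03 Å, at the saddle point 2.15 Å, after the step 2.29 Å. C3-C5 stands at 1.41 Å in the transition state, against 1.50 Å before the step and 1.37 Å after the step. The phosphorus contacts complete the picture: at the saddle point Pd4-P6 reads 2.28 Å; it is 2.34 Å before the step and 2.23 Å after the step, and Pd4-P1 moves from 2.24 Å before the step to 2.31 Å at the saddle point and to 2.34 Å after the step. On Pd4, C3 lies opposite P6 at the start and the former H5 opposite P1 at the end, and no rearranged form was examined. One barrier of the step, forward or back, lies near the method's error. The remaining steps of the cycle were not calculated.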